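How far along its path does the saddle point of this step lie, and does the step go with the others of its class?

Let us begin with what sits on the reacting atoms in `O=[C:1]=[CH2:4].CC(C)(C)[CH:6]=[C:2]=O>>CC(C)(C)[C@H:6]1[C:1](=O)[CH2:4][C:2]1=O`. On the left stand two ketenes, each with the same chain of carbon, carbon and oxygen. In `O=[C:1]=[CH2:4]`, the central carbon C1 carries the oxygen and is doubly bonded to C4, and C4 bears two hydrogens. In `CC(C)(C)[CH:6]=[C:2]=O`, the central carbon C2 carries its oxygen in the same way and is doubly bonded to C6. C6 bears one hydrogen and a tert-butyl group, whose quaternary carbon stands right next to the reacting atom and holds three methyl groups. That group is the one substituent in the whole step: every other position on the reacting carbons is taken by hydrogen or by a ketene oxygen. On the right stands `CC(C)(C)[C@H:6]1[C:1](=O)[CH2:4][C:2]1=O`.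

As drawn, from left to right, this step is a [2+2] cycloaddition of two ketenes to a cyclobutane-1,3-dione.

Now read the labels across the arrow. Two bonds form, C4-C2 and C1-C6. Each of them joins the central carbon of one ketene to the outer carbon of the other: the methylene end C4 goes to the central carbon C2, and the central carbon C1 goes to C6, the carbon with the tert-butyl group. The carbon-carbon double bonds change as well: C4-C1 drops to a single bond, and C6-C2 drops to a single bond. Both carbon-oxygen double bonds stand on the right as they stood on the left, at C1 and at C2.

Now walk around the product. C6, C1, C4 and C2 make a four-membered ring. The carbonyl carbons C1 and C2 face each other across it, with C4 between them on one side and C6 on the other. C4 is now a methylene group with a carbonyl on each side. C6 keeps its hydrogen and its tert-butyl group, and it too has a carbonyl on each side.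

A bond's progress is the share made of its change in Wiberg bond order from end to end of the path; the energies, electronic, in the gas phase, at B3LYP-D3(BJ)/def2-SVP, count from the complex of the two partners. 21.1 kcal/mol up to the saddle point, -24.0 kcal/mol from end to end of the path. The saddle point in numbers: C4-C2 1.74 Å (bond order 0.63) and C1-C6 2.68 Å (bond order 0.16). There the two forming bonds have come 41% of their way on the mean; in its class, 68 steps computed alike, the median is 39% and eight of ten lie between 29% and 47%: this step lies inside that span. Of these steps the half with a reaction energy of -27.8 kcal/mol or under has its saddle points at a median of 33%, the other half at 43%: in this class the bonds have come less far at the saddle points of the more downhill steps; this step is of the less downhill half. Its class beside two others computed alike, in the order of their median reaction energies; each gives that median and the median of how far the bonds have come at the saddle points: 166 steps of the kind a 1,3-dipolar cycloaddition of a nitrile ylide to an alkene: -61.9 kcal/mol, 23%; this step's own class, 68 steps: -27.8 kcal/mol, 39%; 143 steps of the kind a [2+2] cycloreversion of a beta-lactone to a ketene and a carbonyl compound: +25.4 kcal/mol, 62%. Of every 100 steps of this step's class 99 have the bond in C4-C2's place further along at the saddle point, 1 the one in C1-C6's place, and in 0 the two are level or no call can be made; in this step C4-C2 is the further along. On a next step of this step's class allow for 10 points to either side of the class's median: eight of ten or more of its steps lie within that; less far the more downhill that next step is. At the more reliable ωB97M-V/def2-TZVP the median reaction energy for the 1,3-dipolar cycloaddition of a nitrile ylide to an alkene would be about -70 kcal/mol in place of -61.9 kcal/mol.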